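`O=[S:4]1(=O)[CH2:7][CH:10]=[CH:2][CH:5]=[C:8](Cl)[CH2:1]1`

Take the drawing first and see what stands on the reacting atoms. Sulfur S4 carries two oxygens and is bonded to two methylene carbons, C1 and C7. Next to C1 stands C8, and C8 bears the chlorine. Next to C7 stands C10, which carries only hydrogen. The molecule on the left is a seven-membered ring, and you can count that for yourself here: `O=[S:4]1(=O)[CH2:7][CH:10]=[CH:2][CH:5]=[C:8](Cl)[CH2:1]1>>O=[S:4]=O.Cl[C:8](/[CH:5]=[CH:2]\[CH:10]=[CH2:7])=[CH2:1]`.

As drawn, from left to right, this step is a cheletropic loss of sulfur dioxide from a 2,7-dihydrothiepine 1,1-dioxide to a hexa-1,3,5-triene whose middle double bond is cis along the chain.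

What has to happen? Both C7-S4 and C1-S4 break, and sulfur leaves with its two oxygens. Now read along the carbon chain. C8-C1 rises to a double bond, C7-C10 rises to a double bond and C2-C5 rises to a double bond, while C10-C2 drops to a single bond and C5-C8 drops to a single bond.

What would you expect from the structures alone? The forecaster reasoned that the carbon-sulfur bonds of a sulfone were long and weak enough for both to go in one concerted event. It reasoned that sulfur dioxide was a stable closed-shell fragment to leave behind. The forecaster judged the process thermally allowed, and it expected a comfortable transition state. The forecaster concluded that the barrier would be accessible. The forecaster argued that two carbon-sulfur sigma bonds lost against one new carbon-carbon pi bond would outweigh the gain in conjugation. It concluded that the electronic energy would end somewhat uphill.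

So how high is the climb? Barriers are counted from the reactant at its lowest located minimum; unless something else is named they are given in electronic energy, in the gas phase, at ωB97M-V/def2-TZVP//B3LYP-D3(BJ)/def2-SVP. For this saddle point the calculation gives a 36.2 kcal/mol barrier in electronic energy above the reactant at its lowest located minimum at ωB97M-V/def2-TZVP//B3LYP-D3(BJ)/def2-SVP in the gas phase. The blind forecast of 29.0 kcal/mol for the barrier in electronic energy above the reactant at its lowest located minimum at ωB97M-V/def2-TZVP//B3LYP-D3(BJ)/def2-SVP in the gas phase was 7.2 kcal/mol too low.

Now keep those same geometries and change only the method: what happens to the number? With the saddle point and the minima on both sides kept as optimised at B3LYP-D3(BJ)/def2-SVP, the barrier in electronic energy above the reactant at its lowest located minimum in the gas phase comes to 19.6 kcal/mol at B3LYP-D3(BJ)/def2-SVP, 22.0 kcal/mol at B3LYP-D3(BJ)/6-31G(d), 24.6 kcal/mol at B3LYP-D3(BJ)/def2-TZVP, 30.4 kcal/mol at ωB97X-D/6-311+G(d,p) and 36.2 kcal/mol at ωB97M-V/def2-TZVP.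

And how far does each change reach from the geometry's own level? In electronic energy in the gas phase, the change from B3LYP-D3(BJ)/def2-SVP to B3LYP-D3(BJ)/6-31G(d)//B3LYP-D3(BJ)/def2-SVP raises the barrier, counted from the reactant at its lowest located minimum, by 2.4 kcal/mol. Then, in electronic energy in the gas phase, the change from B3LYP-D3(BJ)/def2-SVP to B3LYP-D3(BJ)/def2-TZVP//B3LYP-D3(BJ)/def2-SVP raises the barrier, counted from the reactant at its lowest located minimum, by 5.0 kcal/mol. Finally, in electronic energy in the gas phase, the change from B3LYP-D3(BJ)/def2-SVP to ωB97X-D/6-311+G(d,p)//B3LYP-D3(BJ)/def2-SVP raises the barrier, counted from the reactant at its lowest located minimum, by 10.8 kcal/mol.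

Where does the step lead? The path ends with a reaction energy of 21.3 kcal/mol in electronic energy between the minima at the two ends of the path at ωB97M-V/def2-TZVP//B3LYP-D3(BJ)/def2-SVP in the gas phase. The calculation also has a reaction energy of 11.0 kcal/mol in electronic energy between the minima at the two ends of the path at B3LYP-D3(BJ)/def2-SVP in the gas phase. Separated molecules give a reaction energy of 21.6 kcal/mol in electronic energy between the separate, relaxed molecules of the two sides at ωB97M-V/def2-TZVP//B3LYP-D3(BJ)/def2-SVP in the gas phase. The blind forecast of 10.0 kcal/mol for the reaction energy in electronic energy between the separate, relaxed molecules of the two sides at ωB97M-V/def2-TZVP//B3LYP-D3(BJ)/def2-SVP in the gas phase was 11.6 kcal/mol too low.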